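You asked: what does a cyanomethyl group on the ring do to the shift of a trimethylsilyl group from nitrogen to oxygen in a four-membered ring amide?

Let us start with the drawings. In the hydrogen member, `C[Si:1](C)(C)[N:6]1CC[C:8]1=[O:3]`, Si1 carries three methyl groups and sits on the ring nitrogen N6. N6 is bonded to C8, and C8 carries O3 as a carbonyl oxygen. The cyanomethyl member, `C[Si:1](C)(C)[N:6]1C[C@H](CC#N)[C:8]1=[O:3]`, has the same skeleton, with one change: the ring carbon next to C8 bears a cyanomethyl group. The group therefore stands on none of Si1, N6, O3 or C8, but one atom away from C8.

The step itself is `C[Si:1](C)(C)[N:6]1CC[C:8]1=[O:3]>>C[Si:1](C)(C)[O:3][C:8]1=[N:6]CC1`. Si1-O3 forms and Si1-N6 breaks, while C8-O3 drops to a single bond and N6-C8 rises to a double bond.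

Now picture someone who sees only these drawings. The forecaster reasoned that the group could act only inductively through one saturated carbon or by its presence near the silyl group. It reasoned that the cyano group would pull electron density away from O3 and from the emerging carbon-nitrogen double bond. The forecaster reasoned that the shift would depend on O3 pushing into silicon while nitrogen lets go, so that pull should add a little to the barrier. The forecaster thought the group might also hinder the silyl group slightly on its way across. The forecaster concluded that the hydrogen member would have the lower barrier, and it guessed a figure for the gap.

For the energies, the level is ωB97M-V/def2-TZVP//B3LYP-D3(BJ)/def2-SVP in the gas phase and the energies are given in electronic energy, unless something else is named; a barrier is counted from the reactant at its lowest located minimum. The blind forecast that the hydrogen member would have the lower barrier holds: the barrier in electronic energy above the reactant at its lowest located minimum at ωB97M-V/def2-TZVP//B3LYP-D3(BJ)/def2-SVP in the gas phase for the hydrogen member, 34.9 kcal/mol, is lower than that for the cyanomethyl member, 36.0 kcal/mol. In the calculation, the barrier in electronic energy above the reactant at its lowest located minimum at ωB97M-V/def2-TZVP//B3LYP-D3(BJ)/def2-SVP in the gas phase of the cyanomethyl member lies 1.1 kcal/mol above that of the hydrogen member. Now the size of that difference: the blind forecast of 1.5 kcal/mol for the gap by which the hydrogen member would lie below the other, both barriers taken in electronic energy above the reactant at its lowest located minimum at ωB97M-V/def2-TZVP//B3LYP-D3(BJ)/def2-SVP in the gas phase, came out 0.4 kcal/mol too large, which counts as a hit.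

Next, let us look inside each transition state. Begin at nitrogen, where the silyl group is leaving. Si1-N6 at the transition state of the hydrogen member, 2.16 Å, is shorter than that bond at the transition state of the cyanomethyl member, 2.22 Å. Then we can ask how far each bond has come, and for that, bond orders are Wiberg bond orders in the IAO basis, at B3LYP-D3(BJ)/def2-SVP. The two members are about the same in the Si1-O3 distance, the share of its change in bond order that Si1-O3 has made and the share of its change in bond order that Si1-N6 has made, all at the transition state. Within each member, the two bonds to silicon can be compared directly: at the transition state of the hydrogen member, Si1-O3 and Si1-N6 are about equally far along, and at the transition state of the cyanomethyl member, Si1-O3 and Si1-N6 are about equally far along. As for the position along the path, the transition state is central in both members.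

The product side has Si1 on O3 and a double bond between N6 and C8. Where the step ends is a question of energy again. The reaction energy in electronic energy between the separate, relaxed molecules of the two sides at ωB97M-V/def2-TZVP//B3LYP-D3(BJ)/def2-SVP in the gas phase for the hydrogen member, 8.2 kcal/mol, and that for the cyanomethyl member, 8.5 kcal/mol, are about the same.

Last comes the pair of barriers from the geometry calculation: the barrier in electronic energy above the reactant at its lowest located minimum at B3LYP-D3(BJ)/def2-SVP in the gas phase for the hydrogen member, 38.8 kcal/mol, and that for the cyanomethyl member, 39.8 kcal/mol, are about the same.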